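When people quote "the barrier" of this step, which number do they mean, and how high is it?

Start with the drawing: `COC(=O)[C:8](S(C)(=O)=O)=[N+:1]=[N-:5].N#CC[C:6]#[CH:7]>>COC(=O)[C@@:8]1(S(C)(=O)=O)[N:1]=[N:5][C:6](CC#N)=[CH:7]1`. C8 carries an ester group and a methylsulfonyl group, and it is joined to N1, which is joined to the terminal N5. On the alkyne, C7 is the end carbon with its hydrogen, and C6 carries the cyanomethyl group. Two bonds form, C8-C7 and N5-C6, and a five-membered ring closes.

The step drawn here, read from left to right, is a 1,3-dipolar cycloaddition of a diazo compound to an alkyne.

From the structures alone, the forecaster reasoned that the ester and sulfonyl groups would stabilize the dipole. It reasoned that this would make the barrier somewhat harder to climb than for a simple diazo compound. The partly activated alkyne should give some help. The forecaster reasoned that trading one pi bond of the alkyne and one of the diazo unit for the two new bonds would be strongly downhill. That gain should be tempered by the lost stabilization of the dipole and by the price of the new ring.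

Now for the height of the climb. Energies are given in electronic energy at ωB97M-V/def2-TZVP//B3LYP-D3(BJ)/def2-SVP in the gas phase, unless something else is named, and a barrier is counted from the separated molecules. The calculation arrives at a barrier in electronic energy above the separated molecules at ωB97M-V/def2-TZVP//B3LYP-D3(BJ)/def2-SVP in the gas phase that comes to 20.2 kcal/mol. The blind forecast of 18.0 kcal/mol for the barrier in electronic energy above the separated molecules at ωB97M-V/def2-TZVP//B3LYP-D3(BJ)/def2-SVP in the gas phase came out 2.2 kcal/mol too low.

The same saddle point also shows a barrier in electronic energy above the complex of the two partners at ωB97M-V/def2-TZVP//B3LYP-D3(BJ)/def2-SVP in the gas phase that comes to 27.9 kcal/mol. Counted from the complex of the two partners the barrier in electronic energy at B3LYP-D3(BJ)/def2-SVP in the gas phase is 11.0 kcal/mol higher than counted from the separated molecules. Keep basis-set superposition in mind: with a double-zeta basis, partners that sit close use each other's basis functions, so the complex and the saddle point both come out a few kcal/mol too low relative to the separated molecules.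

Next, keep the geometries fixed and change the method. With the saddle point and the minima on both sides kept as optimised at B3LYP-D3(BJ)/def2-SVP, the barrier in electronic energy above the separated molecules in the gas phase comes to 14.3 kcal/mol at B3LYP-D3(BJ)/def2-SVP, 21.3 kcal/mol at B3LYP/6-31G(d), 17.5 kcal/mol at PBE0-D3(BJ)/def2-TZVP, 22.7 kcal/mol at ωB97X-D/def2-TZVP and 20.2 kcal/mol at ωB97M-V/def2-TZVP. Each of these can also be read as a shift. To begin, set against B3LYP-D3(BJ)/def2-SVP, B3LYP/6-31G(d)//B3LYP-D3(BJ)/def2-SVP raises the barrier, counted from the separated molecules, by 7.0 kcal/mol, both in electronic energy in the gas phase. Next, set against B3LYP-D3(BJ)/def2-SVP, PBE0-D3(BJ)/def2-TZVP//B3LYP-D3(BJ)/def2-SVP raises the barrier, counted from the separated molecules, by 3.2 kcal/mol, both in electronic energy in the gas phase. Finally, set against B3LYP-D3(BJ)/def2-SVP, ωB97X-D/def2-TZVP//B3LYP-D3(BJ)/def2-SVP raises the barrier, counted from the separated molecules, by 8.4 kcal/mol, both in electronic energy in the gas phase.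

Where does the step lead? The path ends with a reaction energy in electronic energy between the minima at the two ends of the path at ωB97M-V/def2-TZVP//B3LYP-D3(BJ)/def2-SVP in the gas phase that comes to -40.0 kcal/mol. The geometry's method gives a reaction energy in electronic energy between the minima at the two ends of the path at B3LYP-D3(BJ)/def2-SVP in the gas phase that comes to -39.0 kcal/mol. The two sides show a reaction energy in electronic energy between the separate, relaxed molecules of the two sides at ωB97M-V/def2-TZVP//B3LYP-D3(BJ)/def2-SVP in the gas phase that comes to -50.5 kcal/mol. The blind forecast of -37.0 kcal/mol for the reaction energy in electronic energy between the separate, relaxed molecules of the two sides at ωB97M-V/def2-TZVP//B3LYP-D3(BJ)/def2-SVP in the gas phase came out 13.5 kcal/mol too high.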